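`CC(=O)/[CH:8]=[N+:7](/C)[O-:4].c1coc([C:6]#[N:1])n1`

Can you walk me through this reaction, from the reactant end to the product end?

Gladly. Begin with the ring of atoms in which the bonds change: five atoms, running C8, N7, O4, C6, N1 and back to C8. The whole reaction, with those atoms labelled, is `CC(=O)/[CH:8]=[N+:7](/C)[O-:4].c1coc([C:6]#[N:1])n1>>CC(=O)[C@@H:8]1[N:7](C)[O:4][C:6](c2ncco2)=[N:1]1`. The step drawn here, read from left to right, is a 1,3-dipolar cycloaddition of a nitrone to a nitrile.

Take the left side one molecule at a time. In `CC(=O)/[CH:8]=[N+:7](/C)[O-:4]`, C8 carries the acetyl group and a double bond to N7; N7 carries a methyl group and a positive formal charge, and O4, bound to N7, carries the negative one. In `c1coc([C:6]#[N:1])n1`, C6 and N1 make up the cyano group, joined by a triple bond, and C6 is the atom attached to the outer ring. Count the links of our ring on this side: C8-N7 and N7-O4 exist in one molecule, N1-C6 in the other, and two links are missing.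

Now the right side, `CC(=O)[C@@H:8]1[N:7](C)[O:4][C:6](c2ncco2)=[N:1]1`. Two bonds form: C8-N1 and O4-C6. C8-N7 drops to a single bond, and N1-C6, drawn triple on the left, is drawn double here. The formal charges on N7 and O4 are gone. N1 now has C8 and C6 as neighbours, O4 has N7 and C6, and C6 is bound to O4, N1 and the outer ring. Take your time with the labels; every number hangs on them.

What the drawing leaves open is the energy along the way, and the calculation supplies that. Two conventions come in here. Unless something else is named, an energy here is an electronic energy at B3LYP-D3(BJ)/def2-SVP in the gas phase, and a barrier is counted from the complex of the two partners. Also, bond orders are Wiberg bond orders in the IAO basis and charges are IAO charges.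

Now the path itself, read from the reactant end. Look at the pairs C8 with N1 and O4 with C6. 3% into the stretch of the path in which the bonds change, the electronic energy at B3LYP-D3(BJ)/def2-SVP in the gas phase stands at 9.1 kcal/mol above the complex of the two partners; C8-N1 is 2.62 Å long (bond order 0.05), O4-C6 is 2.42 Å long (0.07).

Where does the transition state lie? The transition state comes at 55% of the stretch of the path in which the bonds change.

What kind of transition state is that, early or late? Judged by how far the bond changes have come, the transition state is early.

How high is the barrier? The calculation finds a barrier in electronic energy above the complex of the two partners at B3LYP-D3(BJ)/def2-SVP in the gas phase that comes to 21.3 kcal/mol. Beside it stands a barrier in electronic energy above the complex of the two partners at ωB97M-V/def2-TZVP//B3LYP-D3(BJ)/def2-SVP in the gas phase that comes to 20.3 kcal/mol. The path runs in one stage.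

Take the same two pairs of atoms once more, C8 with N1 and O4 with C6. 76% into the stretch of the path in which the bonds change, the electronic energy at B3LYP-D3(BJ)/def2-SVP in the gas phase stands at 11.0 kcal/mol above the complex of the two partners; C8-N1 is 1.83 Å long (bond order 0.70), O4-C6 is 1.56 Å long (0.81). At 76% of that stretch the path is not yet at its end: the energy there lies 25.1 kcal/mol above the minimum at the product end of the path. Next comes a reaction energy in electronic energy between the minima at the two ends of the path at B3LYP-D3(BJ)/def2-SVP in the gas phase that comes to -14.1 kcal/mol.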